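A phenyl ring, a methyl group and a methoxymethyl group sit at the reacting atoms of this step: `COC/[N:9]=[C:8](\C)[O:5][c:2]1ccccc1>>COC[N:9]([C:8](C)=[O:5])[c:2]1ccccc1`. As drawn, from left to right, this step is a Chapman rearrangement.

What is the molecule on the left? It is an imidate. C8 carries the methyl group, a single bond to O5 and a double bond to N9. O5 links C8 to C2, a carbon of the phenyl ring. N9 has two neighbours: C8 and the methylene carbon of the methoxymethyl group.

What is the molecule on the right? It is an amide, with an acetyl group on nitrogen. N9 now has three neighbours: C8, C2 and that methylene carbon. O5 is bonded to C8 alone, as the carbonyl oxygen.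

Which bonds are new and which are gone? C2-N9 forms, and C2-O5 breaks. O5-C8 rises to a double bond, and C8-N9 drops to a single bond.

What else stands near these atoms? Both ring carbons next to C2 carry hydrogen, and the ring has no substituent. The ether oxygen of the methoxymethyl group stands two bonds from N9.

The energies are electronic, in the gas phase; only the level of the energy changes: the geometries are those of B3LYP-D3(BJ)/def2-SVP; reaction energies are differences between the reactant and the product, each at its lowest located minimum. This step's reaction energy is -21.4 kcal/mol at B3LYP-D3(BJ)/def2-SVP and -19.7 kcal/mol at ωB97M-V/def2-TZVP: a shift of +1.7 kcal/mol. Over 151 counted steps of this class, shifts run from 0.0 kcal/mol to +2.1 kcal/mol in eight cases of ten, with a median of +1.2 kcal/mol; this step, one of those counted, lies inside that span. For a further step of this class, add 1.2 kcal/mol to the value at B3LYP-D3(BJ)/def2-SVP, and the result estimates its reaction energy at ωB97M-V/def2-TZVP; the margin is 1.2 kcal/mol (how far the span above reaches from its median); what the margin covers is the shift's spread among the counted steps, not the error of either level. For this step the rule yields -21.4 kcal/mol plus 1.2 kcal/mol, that is -20.2 kcal/mol; the calculation at ωB97M-V/def2-TZVP has -19.7 kcal/mol, 0.5 kcal/mol away, inside the margin.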